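Let us begin at the reactant end of the path, before any bond has started to change. What do you have in front of you? Two separate molecules, the azine `c1cnncn1` and the alkene `C=C(C)CC`, and the whole reaction, with labels on the reacting atoms, is `[cH:5]1[cH:1][n:7][n:4][cH:3][n:6]1.CC[C:2](C)=[CH2:11]>>CC[C@@:2]1(C)[C@H:1]2[CH:5]=[N:6][C@H:3]([N:4]=[N:7]2)[CH2:11]1`. The step drawn here, read from left to right, is a Diels-Alder reaction of an azine with an alkene.

Take the azine. It is a six-membered ring of three nitrogens and three carbons. Walk round it with me: C1, N7, N4, C3, N6, C5, and back to C1. You see that N7 and N4 are neighbours, and that C3 stands between N4 and N6. Each of the three ring carbons carries one hydrogen, and no other group sits on this ring. And how are C1 and C3 related? Two ring atoms separate them on either way round: N7 and N4 on one, C5 and N6 on the other.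

Now the alkene. Its double bond is C2-C11. C11 is a methylene end with two hydrogens, while C2 carries a methyl group and an ethyl group and no hydrogen.

Which bonds must form? Two of them: C1-C2 and C3-C11. The carbon with the methyl and ethyl groups, C2, bonds to C1, whose ring neighbours are C5 and N7. The methylene end, C11, bonds to C3, whose ring neighbours are N4 and N6.

What becomes of the bonds already there? C2-C11 drops to a single bond. In the ring, C1-N7, N4-C3, C5-C1 and C3-N6 each drop to a single bond. N7-N4 rises to a double bond, and C5-N6 rises to a double bond.

And what do you hold at the product end? The bicyclic molecule `CC[C@:2]1(C)[CH2:11][C@@H:3]2[N:6]=[CH:5][C@H:1]1[N:7]=[N:4]2`. C1 and C3 are its bridgeheads, each still with its one hydrogen, and three bridges of two atoms each link them: C5 and N6, joined by a double bond; N7 and N4, joined by a double bond; and C2 and C11, joined by a single bond, with the methyl and ethyl groups on C2.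

Counted from the complex of the two partners, the energies are electronic, at B3LYP-D3(BJ)/def2-SVP in the gas phase; how far a bond has come is measured by the share made of its change in Wiberg bond order from end to end of the path. This step's barrier is 22.2 kcal/mol and its reaction energy -7.8 kcal/mol. The saddle point has C1-C2 at 2.25 Å (bond order 0.33) and C3-C11 at 2.05 Å (bond order 0.45). There the two forming bonds have come 42% of their way on the mean; in its class, 210 steps computed alike, the median is 42% and eight of ten lie between 39% and 44%: this step lies inside that span. Halved at the median of their reaction energies, -7.0 kcal/mol, these steps show a median of 41% at the saddle points of the more downhill half and of 43% in the other half: in this class the bonds have come less far at the saddle points of the more downhill steps; this step is of the more downhill half. Its class beside two others computed alike, in the order of their median reaction energies; each gives that median and the median of how far the bonds have come at the saddle points: 223 steps of the kind a 1,3-dipolar cycloaddition of a nitrone to an alkyne: -43.3 kcal/mol, 31%; 120 steps of the kind a propargyl Claisen-type [3,3]-sigmatropic rearrangement to an allene: -24.9 kcal/mol, 38%; this step's own class, 210 steps: -7.0 kcal/mol, 42%. Eight of ten or more of the steps of this step's class keep within 3 points of its median; allow for as much on a next step of the class; less far the more downhill that next step is. This step's reaction energy is better taken from ωB97M-V/def2-TZVP, which on the same geometries gives -13.4 kcal/mol. At ωB97M-V/def2-TZVP the median reaction energy for this step's class would be about -13 kcal/mol in place of -7.0 kcal/mol.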